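What barrier does the step `C=[C:6]([N:9]=[C:2](N)N)[N:5](C)C>>C=[C:6]=[N:9][C:2](N)(N)[N:5](C)C` have, and how is that barrier corrected? The ring of atoms in which the bonds change, N5, C2, N9 and C6, counts four atoms at the saddle point. A carbon-nitrogen bond forms, a carbon-nitrogen bond breaks, a carbon-nitrogen single bond becomes a double bond and a carbon-nitrogen double bond becomes a single bond: this pattern the step shares with the other members of its class, steps that start from one molecule, all from a public data set, all recomputed at one level. For the class it counts which bonds change and which of them share an atom, nothing else in the molecule; no member has more than 10 non-hydrogen atoms. The reactant is an open chain with a formal charge on no atom. C6 carries a terminal methylene group by a double bond and two nitrogen atoms, N5 and N9, by single bonds. N5 bears two methyl groups. N9 links C6 to C2, with a double bond on the C2 side. C2 carries two amino groups, which gives it three nitrogen neighbours as drawn. N5 and C2 are unbonded in the reactant, with C6 and N9 lying between them along the chain. In the step, the N5-C6 bond breaks and the N5-C2 bond forms. C2-N9 drops to a single bond, and C6-N9 rises to a double bond. New in the product is a cumulated chain in which C6 has double bonds to the methylene carbon and to N9. C2 now bears four nitrogen atoms, all by single bonds: N9, N5 and the two amino nitrogens. Both barriers count from the minimum at the reactant end of the path, at B3LYP-D3(BJ)/def2-SVP in the gas phase, with geometries and harmonic frequencies of that level; in this class one molecule passes through the saddle point. Zero-point energy is what a molecule's vibrations keep at absolute zero; a barrier takes in its change from starting point to saddle point. For this step the calculation gives 58.6 kcal/mol in electronic energy and 56.9 kcal/mol with zero-point energy: its correction is -1.7 kcal/mol. 99 steps counted for the class: a median correction of -1.6 kcal/mol, four in five between -2.5 kcal/mol and -0.8 kcal/mol; this step's correction lies inside that range. To estimate a further step of this class, take 1.6 kcal/mol off its electronic barrier and expect to be within 0.9 kcal/mol, as for at least four in five counted steps. 58.6 kcal/mol less 1.6 kcal/mol leaves 57.0 kcal/mol; computed: 56.9 kcal/mol; the gap, 0.1 kcal/mol, lies inside the margin.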